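What does "the barrier" of the step `C[C:1]#[N+:3][S-:4].C[C:7](c1ncco1)=[O:6]>>C[C:1]1=[N:3][S:4][O:6][C@:7]1(C)c1ncco1` mean, and which numbers can stand for it?

Two bonds form, C1-C7 and S4-O6, and no bond breaks outright. C7-O6 drops to a single bond, and C1-N3, drawn triple in `CC#[N+][S-]`, is drawn double in `CC1=NSO[C@]1(C)c1ncco1`. The product holds a ring of five atoms. The step drawn here, read from left to right, is a 1,3-dipolar cycloaddition of a nitrile sulfide to a carbonyl group. This way round is computed here as a rival to the other one; whether partners of these two kinds take it in an experiment is not said here.

How high is the saddle point above the starting molecules? How far does that height move when the kind of energy changes, and how far when the level changes on the same geometries?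

A first number needs a convention: the level is ωB97M-V/def2-TZVP//B3LYP-D3(BJ)/def2-SVP in the gas phase and the energies are given in electronic energy, unless something else is named; a barrier is counted from the separated molecules. On that footing, the calculation gives an 18.0 kcal/mol barrier in electronic energy above the separated molecules at ωB97M-V/def2-TZVP//B3LYP-D3(BJ)/def2-SVP in the gas phase.

The next kind of energy carries the zero-point term, and the saddle point then has a 19.3 kcal/mol barrier in electronic energy with zero-point energy above the separated molecules at ωB97M-V/def2-TZVP//B3LYP-D3(BJ)/def2-SVP in the gas phase. As a shift, going from electronic energy to electronic energy with zero-point energy at B3LYP-D3(BJ)/def2-SVP in the gas phase raises the barrier, counted from the separated molecules, by 1.3 kcal/mol.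

The enthalpy of activation is the heat content of the saddle point minus that of the separated reactants, with zero-point, thermal and pressure-volume terms included. For this step the optimised structures yield an 18.4 kcal/mol barrier in enthalpy above the separated molecules at ωB97M-V/def2-TZVP//B3LYP-D3(BJ)/def2-SVP in the gas phase. As for the shift, going from electronic energy to enthalpy at B3LYP-D3(BJ)/def2-SVP in the gas phase moves the barrier, counted from the separated molecules, by 0.4 kcal/mol, which counts as about the same.

Free energy comes next, with a 31.9 kcal/mol barrier in free energy (harmonic, 1 atm) above the separated molecules at ωB97M-V/def2-TZVP//B3LYP-D3(BJ)/def2-SVP in the gas phase. Its shift is plain: going from electronic energy to free energy (harmonic, 1 atm) at B3LYP-D3(BJ)/def2-SVP in the gas phase raises the barrier, counted from the separated molecules, by 13.9 kcal/mol.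

The treatment of the low modes is the following choice, and it brings a 32.3 kcal/mol barrier in free energy (low modes after Grimme, 1 atm) above the separated molecules at ωB97M-V/def2-TZVP//B3LYP-D3(BJ)/def2-SVP in the gas phase. Here too there is a shift: going from electronic energy to free energy (low modes after Grimme, 1 atm) at B3LYP-D3(BJ)/def2-SVP in the gas phase raises the barrier, counted from the separated molecules, by 14.3 kcal/mol.

The standard state is the last choice. The harmonic treatment then stands at a 30.0 kcal/mol barrier in free energy (harmonic, 1 M) above the separated molecules at ωB97M-V/def2-TZVP//B3LYP-D3(BJ)/def2-SVP in the gas phase. In shift form, going from electronic energy to free energy (harmonic, 1 M) at B3LYP-D3(BJ)/def2-SVP in the gas phase raises the barrier, counted from the separated molecules, by 12.0 kcal/mol. The treatment after Grimme stands at a 30.4 kcal/mol barrier in free energy (low modes after Grimme, 1 M) above the separated molecules at ωB97M-V/def2-TZVP//B3LYP-D3(BJ)/def2-SVP in the gas phase. Its shift reads alike in form: going from electronic energy to free energy (low modes after Grimme, 1 M) at B3LYP-D3(BJ)/def2-SVP in the gas phase raises the barrier, counted from the separated molecules, by 12.4 kcal/mol.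

Now the geometries stay and the level changes. On the geometries optimised at B3LYP-D3(BJ)/def2-SVP, the saddle point's and those of the minima on both sides, the barrier in electronic energy above the separated molecules in the gas phase comes to 14.7 kcal/mol at B3LYP-D3(BJ)/def2-SVP, 13.0 kcal/mol at PBE0-D3(BJ)/def2-SVP, 18.0 kcal/mol at ωB97X-D/def2-SVP, 20.8 kcal/mol at ωB97X-D/def2-TZVP and 18.0 kcal/mol at ωB97M-V/def2-TZVP. Set against the level of the geometries themselves, going from B3LYP-D3(BJ)/def2-SVP to PBE0-D3(BJ)/def2-SVP//B3LYP-D3(BJ)/def2-SVP, in electronic energy in the gas phase, lowers the barrier, counted from the separated molecules, by 1.7 kcal/mol. A second functional brings its own shift: going from B3LYP-D3(BJ)/def2-SVP to ωB97X-D/def2-SVP//B3LYP-D3(BJ)/def2-SVP, in electronic energy in the gas phase, raises the barrier, counted from the separated molecules, by 3.3 kcal/mol. With the triple-zeta basis, going from B3LYP-D3(BJ)/def2-SVP to ωB97X-D/def2-TZVP//B3LYP-D3(BJ)/def2-SVP, in electronic energy in the gas phase, raises the barrier, counted from the separated molecules, by 6.1 kcal/mol.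

What remains is where the step leads. The step shows a -1.5 kcal/mol reaction energy in electronic energy between the minima at the two ends of the path at B3LYP-D3(BJ)/def2-SVP in the gas phase. It also shows a -14.8 kcal/mol reaction energy in electronic energy between the minima at the two ends of the path at ωB97M-V/def2-TZVP//B3LYP-D3(BJ)/def2-SVP in the gas phase.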